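The 2-chlorophenyl member: `O=[c:7]1[o:8][c:5](-c2ccccc2Cl)[n:1][s:9]1>>O=[C:7]=[O:8].Clc1ccccc1[C:5]#[N+:1][S-:9]`

The 4-chlorophenyl member: `O=[c:7]1[o:8][c:5](-c2ccc(Cl)cc2)[n:1][s:9]1>>O=[C:7]=[O:8].Clc1ccc([C:5]#[N+:1][S-:9])cc1`

The two reactions drawn here belong to one class: read from left to right, each is a loss of carbon dioxide from a 1,3,4-oxathiazol-2-one to a nitrile sulfide.

One thing differs between the two structures: the place of the chlorine on the phenyl ring. In the 2-chlorophenyl member it stands on the ring carbon next to the one that carries C5; in the 4-chlorophenyl member it stands on the ring carbon across the phenyl ring from that one. Each starting molecule holds a five-membered ring of C5, N1, S9, C7 and O8. C7 carries a carbonyl oxygen and is bonded to S9 and O8; C5 carries the chlorophenyl group and is bonded to O8 and N1. In both reactions two ring bonds break, C5-O8 and S9-C7, and the ring comes apart into two molecules. C7, O8 and the carbonyl oxygen make up carbon dioxide, where C7-O8 is drawn as a double bond. The other product is the chain of C5, N1 and S9, with C5-N1 drawn as a triple bond, a positive formal charge on N1 and a negative one on S9. The chlorophenyl group stands directly on C5, an atom that loses a bond. The chlorine lies three bonds from C5 in the 2-chlorophenyl member and five bonds from C5 in the 4-chlorophenyl member.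

Every barrier below is an electronic energy at B3LYP-D3(BJ)/def2-SVP; the zero of both barriers is the reactant at its lowest located minimum; two barriers that lie 1.0 kcal/mol or less apart count as too close to call; each structure is the one optimised in the gas phase, and the solvent model is laid on it by a single point.

For the 2-chlorophenyl member the barrier in the gas phase is 31.0 kcal/mol, for the 4-chlorophenyl member it is 34.2 kcal/mol: the 2-chlorophenyl member has the lower one, by 3.2 kcal/mol.

In a conductor-like polarizable continuum model of toluene, the 2-chlorophenyl member has a barrier of 30.8 kcal/mol and the 4-chlorophenyl member one of 33.7 kcal/mol: the two lie 2.9 kcal/mol apart, and the 2-chlorophenyl member has the lower barrier.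

The barriers move by -0.2 kcal/mol for the 2-chlorophenyl member and by -0.5 kcal/mol for the 4-chlorophenyl member between the gas phase and the conductor-like model of toluene; with its sign, as the 4-chlorophenyl member's barrier less the 2-chlorophenyl member's, the gap reads +3.2 kcal/mol and then +2.9 kcal/mol: a move of 0.3 kcal/mol.

For the 189 pairs counted in this class, which 157 reactions make up, by size, the median move is 0.5 kcal/mol for a barrier and 0.3 kcal/mol for a gap, and eight gaps of ten move by 0.6 kcal/mol or less; where the gap is called in the gas phase, in 73 pairs, the order holds in the conductor-like model of toluene in 63, turns in none and is too close to call in 10; the count holds this pair too.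

For a further pair of this class, the gap in the gas phase carries over to the conductor-like model of toluene as it is, within 0.6 kcal/mol in eight cases of ten; a single barrier moves further, though by less than twice as much: 0.5 kcal/mol in the median against 0.3 kcal/mol; these numbers leave aside how near the continuum model comes to the truth.

Worked on this pair: a move of 0.3 kcal/mol, within the 0.6 kcal/mol that eight of ten keep; and the order stands: the lower barrier is the 2-chlorophenyl member's in the gas phase and in the conductor-like model of toluene.

How often such an estimate holds was counted on some computed cases of the class; for further cases it may hold less often.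

Outside that comparison, on the same geometries, the more reliable ωB97M-V/def2-TZVP gives gas-phase barriers of 38.3 kcal/mol for the 2-chlorophenyl member and 42.0 kcal/mol for the 4-chlorophenyl member.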